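The groups on and next to the reacting atoms can be read off the reaction as drawn: `C[C@@H](c1ccc(Cl)cc1)[CH:1]=[O+:5][BH-:4](C)C>>C[C@@H](c1ccc(Cl)cc1)[CH2:1][O:5][B:4](C)C`. The step drawn here, read from left to right, is a hydride shift from boron to carbon in the Lewis adduct of a borane and a carbonyl compound. The reactant is the adduct of dimethylborane and an aldehyde. B4 carries two methyl groups and H4, is bonded to O5, and bears a formal negative charge. O5 bears a formal positive charge and is joined to C1 by a double bond. C1 carries one hydrogen of its own and one carbon neighbour, a stereocentre that bears a methyl group, a hydrogen and a phenyl ring with chlorine para to the point of attachment. H4 passes from B4 to C1: the B4-H4 bond breaks and the H4-C1 bond forms. The C1-O5 bond drops to a single bond. In the product, C1 is a methylene carbon between O5 and the stereocentre, with the former H4 as one of its two hydrogens. B4 now has three bonds, to the two methyl groups and O5, and the product has no formal charges. No structure was relaxed in a solvent model: each such model acts on the gas-phase geometries as they are; every barrier is taken from the reactant at its lowest located minimum; all barriers rest on electronic energies from B3LYP-D3(BJ)/def2-SVP. From the gas phase to a conductor-like polarizable continuum model of acetonitrile this step's barrier goes from 12.4 kcal/mol to 15.4 kcal/mol: the change of medium shifts the barrier by +3.0 kcal/mol. Taking the 257 counted steps of the class together, the median of the shifts is +2.8 kcal/mol, and +2.0 kcal/mol to +3.4 kcal/mol is the span of eight in ten; this step belongs to those counted and lies within that span. As for a further step of this class, add 2.8 kcal/mol to the value in the gas phase, and the result estimates that step's barrier in the conductor-like model of acetonitrile, in most cases within 0.8 kcal/mol (so far does the span reach from its median); no error of a continuum model is in that margin, only the spread of the shift. Worked through for this step, 12.4 kcal/mol plus 2.8 kcal/mol equals 15.2 kcal/mol; the calculation in the conductor-like model of acetonitrile gives 15.4 kcal/mol, and that leaves 0.2 kcal/mol, inside the margin; the barrier in the gas phase, left as it is, lies 3.0 kcal/mol from the value computed in the conductor-like model of acetonitrile.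

How often such an estimate holds was counted on some computed cases of the class; for further cases it may hold less often.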